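Which bonds have to be made and broken in this step, `CC(=O)[C:1]1=[CH:13][CH2:4][CH2:10][CH:2]=[C:6]1C.N#C/[CH:3]=[CH:8]\C#N>>CC(=O)[c:1]1[cH:13][cH:4][cH:10][cH:2][c:6]1C.N#C[CH2:3][CH2:8]C#N`, and how far does its barrier move between two kinds of calculation?

The step drawn here, read from left to right, is a transfer of two hydrogens from a dihydroarene to an alkene, drawn as one step.

Start with the bonds in the drawing. Two bonds break, H4-C4 and C10-H10, and two form, H4-C3 and H10-C8. H4 travels from C4 to C3, and H10 from C10 to C8.

The two hydrogens come from `CC(=O)[C:1]1=[CH:13][CH2:4][CH2:10][CH:2]=[C:6]1C`, a six-membered carbon ring. C4 and C10 are neighbouring ring carbons, and each carries two hydrogens as drawn. The rest of the ring is a diene: C1 is double-bonded to C13, C6 is double-bonded to C2, and a single bond joins C1 to C6. C1 bears an acetyl group, C6 bears a methyl group, and C13 and C2 bear one hydrogen each.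

The receiving molecule is `N#C/[CH:3]=[CH:8]\C#N`, an alkene with a double bond between C3 and C8. Each of these two carbons bears one cyano group and one hydrogen, and the two cyano groups stand cis as drawn.

What is new in `CC(=O)[c:1]1[cH:13][cH:4][cH:10][cH:2][c:6]1C` is its benzene ring, in which C4-C10 and C6-C1 gain double-bond character and C1-C13 and C2-C6 are no longer drawn as double bonds. In `N#C[CH2:3][CH2:8]C#N`, C3-C8 drops to a single bond, and C3 and C8 now bear H4 and the former H10, each carbon keeping a cyano group.

Geometries from B3LYP-D3(BJ)/def2-SVP; on them electronic energies in the gas phase, barriers from the separated molecules.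

+11.0 kcal/mol: by so much this step's barrier moves from B3LYP-D3(BJ)/def2-SVP, 19.1 kcal/mol, to ωB97M-V/def2-TZVP, 30.1 kcal/mol.

For that change the class's median is +11.4 kcal/mol over 50 steps computed alike; eight of ten lie between +10.8 kcal/mol and +12.1 kcal/mol; this step lies inside that span.

For a next step of this class computed alike, add the class's median to its barrier at B3LYP-D3(BJ)/def2-SVP and allow 0.7 kcal/mol either way for the barrier at ωB97M-V/def2-TZVP: in the class itself that held for eight of ten or more of the steps.

Taken as it is, this step's barrier at B3LYP-D3(BJ)/def2-SVP misses the one at ωB97M-V/def2-TZVP by 11.0 kcal/mol; the sum comes to 30.5 kcal/mol with the median, 0.4 kcal/mol away: within the allowance.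

This step is itself among the 50 steps counted.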